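Study notes, read off the drawing. In the nitrone `[O-:3][N+:6]1=[CH:8]CCC1`, O3 carries the negative charge and sits on N6, which carries the positive charge and is double-bonded to C8; N6 and C8 both belong to a five-membered ring. In the alkyne `[CH:7]#[C:1]CCC(=O)OC`, C7 is the terminal carbon and bears a hydrogen, while C1 bears a chain of two methylene groups that ends in the ester group.

The whole step: `C1C[N+:6]([O-:3])=[CH:8]C1.COC(=O)CC[C:1]#[CH:7]>>COC(=O)CC[C:1]1=[CH:7][O:3][N:6]2CCC[C@H:8]21`.

As drawn, from left to right, this step is a 1,3-dipolar cycloaddition of a nitrone to an alkyne.

The bonds C8-C1 and O3-C7 form, and C8-N6 drops to a single bond. C1-C7 stands as a double bond in the product, and the new five-membered ring shares N6 and C8 with the old one.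

The forecaster reasoned that the ester group sat too far from C1 to conjugate with the triple bond. The forecaster thought the cyclic nitrone would be a reasonably willing dipole. The forecaster argued that terminal C7 would normally prefer to meet C8, so the orientation drawn should cost extra. Distortion of the alkyne was expected to be the main cost. On the reaction energy, the forecaster reasoned that trading two pi bonds for two sigma bonds should make the step run downhill, and that relief of the nitrone's charge separation should add to the release.

Now the energies: unless something else is named, barriers are counted from the separated molecules and given in electronic energy, in the gas phase, at ωB97M-V/def2-TZVP//B3LYP-D3(BJ)/def2-SVP. The calculation gives an 11.8 kcal/mol barrier in electronic energy above the separated molecules at ωB97M-V/def2-TZVP//B3LYP-D3(BJ)/def2-SVP in the gas phase.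

The blind forecast of 19.0 kcal/mol for the barrier in electronic energy above the separated molecules at ωB97M-V/def2-TZVP//B3LYP-D3(BJ)/def2-SVP in the gas phase came out 7.2 kcal/mol too high.

Next in line is zero-point energy, with a 13.4 kcal/mol barrier in electronic energy with zero-point energy above the separated molecules at ωB97M-V/def2-TZVP//B3LYP-D3(BJ)/def2-SVP in the gas phase. Enthalpy brings a 12.7 kcal/mol barrier in enthalpy above the separated molecules at ωB97M-V/def2-TZVP//B3LYP-D3(BJ)/def2-SVP in the gas phase. At B3LYP-D3(BJ)/def2-SVP in the gas phase, enthalpy in place of electronic energy moves the barrier, counted from the separated molecules, by 0.9 kcal/mol: the two values count as about the same. Free energy is the next kind, and here the saddle point stands at a 26.8 kcal/mol barrier in free energy (harmonic, 1 atm) above the separated molecules at ωB97M-V/def2-TZVP//B3LYP-D3(BJ)/def2-SVP in the gas phase. At B3LYP-D3(BJ)/def2-SVP in the gas phase, free energy (harmonic, 1 atm) in place of electronic energy raises the barrier, counted from the separated molecules, by 15.0 kcal/mol.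

The treatment of low modes after Grimme gives each vibration an entropy between that of a harmonic oscillator and that of a free rotor, closer to the rotor the softer the vibration, and it leaves zero-point energy and enthalpy harmonic. With that treatment the step has a 27.4 kcal/mol barrier in free energy (low modes after Grimme, 1 atm) above the separated molecules at ωB97M-V/def2-TZVP//B3LYP-D3(BJ)/def2-SVP in the gas phase.

Last comes the standard state. The harmonic treatment then gives a 24.9 kcal/mol barrier in free energy (harmonic, 1 M) above the separated molecules at ωB97M-V/def2-TZVP//B3LYP-D3(BJ)/def2-SVP in the gas phase. The Grimme treatment gives a 25.5 kcal/mol barrier in free energy (low modes after Grimme, 1 M) above the separated molecules at ωB97M-V/def2-TZVP//B3LYP-D3(BJ)/def2-SVP in the gas phase.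

Where does the step lead? The path ends on a reaction energy that comes to -40.2 kcal/mol in electronic energy between the minima at the two ends of the path at ωB97M-V/def2-TZVP//B3LYP-D3(BJ)/def2-SVP in the gas phase. The geometry method has a reaction energy that comes to -37.3 kcal/mol in electronic energy between the minima at the two ends of the path at B3LYP-D3(BJ)/def2-SVP in the gas phase. Counting the two sides apart gives a reaction energy that comes to -49.0 kcal/mol in electronic energy between the separate, relaxed molecules of the two sides at ωB97M-V/def2-TZVP//B3LYP-D3(BJ)/def2-SVP in the gas phase.

The blind forecast of -42.0 kcal/mol for the reaction energy in electronic energy between the separate, relaxed molecules of the two sides at ωB97M-V/def2-TZVP//B3LYP-D3(BJ)/def2-SVP in the gas phase came out 7.0 kcal/mol too high.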